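`N[C:3](/[N:1]=[CH:8]/N)=[C:6](\N)O`

Let us start with the bonds. C8-H8 breaks and C6-H8 forms, so a hydrogen leaves one carbon and arrives at another within the same molecule. We draw the reactant `N[C:3](/[N:1]=[CH:8]/N)=[C:6](\N)O` on the left of the board and the product `N/[C:3](=[N:1]/[C-:8]=[NH2+])[CH:6](N)O` on the right. In the reactant, C8 carries H8 and an amino group and is doubly bonded to N1. N1 is singly bonded to C3, and C3 is doubly bonded to C6, which carries an amino group and a hydroxyl group. As the hydrogen arrives, C6-C3 and N1-C8 drop to single bonds, and C3-N1 and the bond from C8 to its amino nitrogen rise to double bonds. In the product as drawn, C8 is left with a formal negative charge and its neighbouring nitrogen with a formal positive one. At the saddle point the reacting atoms H8, C8, N1, C3 and C6 form a ring of five atoms.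

The saddle point and the minima on both sides of it were optimised at B3LYP-D3(BJ)/def2-SVP, and the other levels are single points on those geometries. Now we write our questions on the board. How high is the climb for this hydrogen shift? How much does that number move when we go from the geometry's own level to each of the others?

Here we need an energy, and we write our convention on the board: what follows is electronic energy at B3LYP-D3(BJ)/def2-SVP in the gas phase wherever nothing else is named, with each barrier counted from the minimum at the reactant end of the path.

We take the shifts and then the barriers themselves, beginning with the level whose name stands closest to the geometry's own. Set against B3LYP-D3(BJ)/def2-SVP, B3LYP/def2-SVP//B3LYP-D3(BJ)/def2-SVP moves the barrier, counted from the minimum at the reactant end of the path, by 0.5 kcal/mol, which counts as about the same, both in electronic energy in the gas phase. Then we turn to the remaining level. Set against B3LYP-D3(BJ)/def2-SVP, ωB97M-V/def2-TZVP//B3LYP-D3(BJ)/def2-SVP moves the barrier, counted from the minimum at the reactant end of the path, by 0.4 kcal/mol, which counts as about the same, both in electronic energy in the gas phase.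

Now the barriers, in the same order of levels. For the geometry's own level we write down a barrier of 42.6 kcal/mol in electronic energy above the minimum at the reactant end of the path at B3LYP-D3(BJ)/def2-SVP in the gas phase. Next on the board comes a barrier of 43.1 kcal/mol in electronic energy above the minimum at the reactant end of the path at B3LYP/def2-SVP//B3LYP-D3(BJ)/def2-SVP in the gas phase. The remaining single point gives a barrier of 43.0 kcal/mol in electronic energy above the minimum at the reactant end of the path at ωB97M-V/def2-TZVP//B3LYP-D3(BJ)/def2-SVP in the gas phase.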